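`C1CC1[N+:5](=[CH2:1])[O-:4].C[C:9]#[C:6]c1ccccc1F`

A cyclopropyl ring sits on N5 of the first molecule, and N5 also carries the oxygen O4 and the methylene end C1. The second molecule has a triple bond, C9-C6: a methyl group sits on C9, and C6 carries a phenyl ring with a fluorine on the ring carbon next to the point of attachment. Neither end of the triple bond has a hydrogen. Here is the step as drawn: `C1CC1[N+:5](=[CH2:1])[O-:4].C[C:9]#[C:6]c1ccccc1F>>C[C:9]1=[C:6](c2ccccc2F)[O:4][N:5](C2CC2)[CH2:1]1`. As drawn, from left to right, this step is a 1,3-dipolar cycloaddition of a nitrone to an alkyne.

Reading across the arrow, two bonds form, C1-C9 and O4-C6, and they close a five-membered ring through N5. C1-N5 drops to a single bond, and C9-C6 ends as a double bond in the new ring. N5 keeps its cyclopropyl ring, C6 its fluorophenyl ring and C9 its methyl group. At the saddle point the reacting atoms form a ring of five atoms. The saddle point and the minima on both sides were optimised at B3LYP-D3(BJ)/def2-SVP, and every other level here is a single point on those geometries.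

When I read a barrier in a paper, it is always a barrier at some level. How far does the number differ when only the basis set changes? How far does it differ when the functional changes too? Unless the sentence names something else, read every energy as electronic energy at B3LYP-D3(BJ)/def2-SVP in the gas phase and every barrier as measured from the separated molecules.

The first two single points swap the basis set alone. With B3LYP-D3(BJ)/def2-SVP as the reference, B3LYP-D3(BJ)/6-31G(d)//B3LYP-D3(BJ)/def2-SVP moves the barrier, counted from the separated molecules, by no more than 0.7 kcal/mol, in electronic energy in the gas phase: the two values count as about the same. On the second swap, with B3LYP-D3(BJ)/def2-SVP as the reference, B3LYP-D3(BJ)/def2-TZVP//B3LYP-D3(BJ)/def2-SVP gives a barrier, counted from the separated molecules, that is 4.8 kcal/mol higher, in electronic energy in the gas phase. The next single point changes the functional and stays on the basis set of the first swap. Here, with B3LYP-D3(BJ)/def2-SVP as the reference, M06-2X/6-31G(d)//B3LYP-D3(BJ)/def2-SVP gives a barrier, counted from the separated molecules, that is 3.9 kcal/mol higher, in electronic energy in the gas phase. The last two pair other functionals with the basis set of the second swap. For the first of these, with B3LYP-D3(BJ)/def2-SVP as the reference, PBE0-D3(BJ)/def2-TZVP//B3LYP-D3(BJ)/def2-SVP gives a barrier, counted from the separated molecules, that is 3.2 kcal/mol higher, in electronic energy in the gas phase. For the other, with B3LYP-D3(BJ)/def2-SVP as the reference, ωB97X-D/def2-TZVP//B3LYP-D3(BJ)/def2-SVP gives a barrier, counted from the separated molecules, that is 7.8 kcal/mol higher, in electronic energy in the gas phase.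

Now for the barriers themselves, taken in the same order. Level after level on the same structures (the saddle point and the minima on both sides, from B3LYP-D3(BJ)/def2-SVP), the barrier in electronic energy above the separated molecules in the gas phase reads 8.9 kcal/mol at B3LYP-D3(BJ)/def2-SVP, 8.2 kcal/mol at B3LYP-D3(BJ)/6-31G(d), 13.7 kcal/mol at B3LYP-D3(BJ)/def2-TZVP, 12.8 kcal/mol at M06-2X/6-31G(d), 12.1 kcal/mol at PBE0-D3(BJ)/def2-TZVP and 16.7 kcal/mol at ωB97X-D/def2-TZVP.

The step as a whole has its own number at each level as well. What energy separates the two starting molecules from the ring product? The level of the geometry gives a reaction energy of -46.8 kcal/mol between the separate, relaxed molecules of the two sides, in electronic energy at B3LYP-D3(BJ)/def2-SVP in the gas phase. The two basis-set swaps give a reaction energy of -48.7 kcal/mol between the separate, relaxed molecules of the two sides, in electronic energy at B3LYP-D3(BJ)/6-31G(d)//B3LYP-D3(BJ)/def2-SVP in the gas phase and a reaction energy of -39.5 kcal/mol between the separate, relaxed molecules of the two sides, in electronic energy at B3LYP-D3(BJ)/def2-TZVP//B3LYP-D3(BJ)/def2-SVP in the gas phase. The change of functional on the first basis set gives a reaction energy of -52.9 kcal/mol between the separate, relaxed molecules of the two sides, in electronic energy at M06-2X/6-31G(d)//B3LYP-D3(BJ)/def2-SVP in the gas phase. The last two single points give a reaction energy of -48.3 kcal/mol between the separate, relaxed molecules of the two sides, in electronic energy at PBE0-D3(BJ)/def2-TZVP//B3LYP-D3(BJ)/def2-SVP in the gas phase and a reaction energy of -45.5 kcal/mol between the separate, relaxed molecules of the two sides, in electronic energy at ωB97X-D/def2-TZVP//B3LYP-D3(BJ)/def2-SVP in the gas phase.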